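`C=[C:5](/[CH:6]=[CH:4]/N)[CH3:1]`

Question: for the shift of the methyl carbon C1 from C5 to C4 in `C=C(C)/C=C/N`, how high is the barrier, what are the lengths of the two changing bonds at the saddle point, and where does the transition state lie between the two sides?

The forecaster could see the two drawn structures, the list of bonds that change, and the level and medium. It could see no number of the calculation. The labelled reaction is `C=[C:5](/[CH:6]=[CH:4]/N)[CH3:1]>>C=[C:5]=[CH:6][C@H:4](N)[CH3:1]`. In the reactant the methyl carbon C1 is bonded to C5, and C4 bears the amino group. In the product `C=[C:5]=[CH:6][C@@H:4]([CH3:1])N` the methyl carbon is bonded to C4. C1-C4 forms and C1-C5 breaks. C5-C6 rises to a double bond, and C6-C4 drops to a single bond. The reacting atoms C1, C5, C6 and C4 form a ring of four atoms at the transition state.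

The forecaster reasoned that a methyl group shifting over a three-carbon unit would have poor orbital overlap with it. It pictured the methyl fragment as weakly bound above a delocalised carbon framework, and it expected a very large barrier from that. The forecaster thought the amino group on C4 would stabilise positive charge arising in the framework, so that the barrier should come down somewhat. The forecaster judged that the allene product would give up the conjugation of the diene with the nitrogen lone pair, and it therefore expected the product to lie above the reactant in energy. The forecaster concluded that the transition state should be late. For the same reason it expected the forming bond to be somewhat shorter than the breaking one at the saddle point.

The saddle point and the energies are the RGD1 data set's: electronic energies at B3LYP-D3/TZVP in the gas phase, each side as the set optimised it. The set assigned the saddle point to this reaction with a trained classifier and reports no path followed from it at a DFT level. Bond orders (Wiberg, IAO basis) and IAO charges are ours, at B3LYP-D3(BJ)/def2-SVP on the set's geometries.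

The geometry comes before the energies. For the forming bond the optimised saddle point has C1-C4 at 2.37 Å at the transition state. On this length, the forecast of 2.10 Å for C1-C4 came out 0.27 Å too short. The breaking bond appears in the same structure as C1-C5 at 2.25 Å. The forecast of 2.22 Å for C1-C5 came out 0.03 Å too short, which counts as a hit. The guess that the forming bond would be shorter than the breaking one does not hold: C1-C4 is the longer.

The bond orders at the saddle point tell how much bonding the methyl carbon keeps to either side of the ring. The calculation finds a bond order of 0.35 for C1-C4 and a bond order of 0.43 for C1-C5. The two bonds of the framework show a bond order of 1.63 for C5-C6 and a bond order of 1.23 for C6-C4.

Now the energies. Between reactant and product lies a reaction energy of 19.8 kcal/mol. For the back reaction there is a reverse barrier of 73.9 kcal/mol above the product. In the forward direction the answer is a 93.8 kcal/mol barrier above the reactant. The blind forecast of 58.0 kcal/mol for the barrier came out 35.8 kcal/mol too low.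

What remains is the place of the saddle point between the two sides. Measured by each bond's share of its change, C1-C4 stands at 35% of its change in bond order at the transition state, and C1-C5 stands at 57% of its change in bond order. On average the two forming and breaking bonds stand at 46% of their change in bond order. As to the position, the blind forecast that the transition state would be late does not hold: the transition state is central.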